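The bonds that have to be made and broken can be read off the labelled reaction `COC(=O)Cc1cc[n:8][c:5]([N:9]=[N+:6]=[N-:4])c1>>COC(=O)Cc1cc[n:8]2[c:5](c1)[n:9][n:6][n:4]2`. N8-N4 forms: the ring nitrogen N8 joins the terminal azide nitrogen N4. No bond breaks as drawn. C5-N9 goes up in bond order, and N6-N4 goes down. The product `COC(=O)Cc1ccn2nnnc2c1` carries a five-membered ring fused to the six-membered ring, and the ester group with its methylene link takes no part in the bond changes.

As drawn, from left to right, this step is an azide-tetrazole ring closure.

Where do the structures come from? The saddle point and the minima on both sides were optimised at B3LYP-D3(BJ)/def2-SVP, and every other level in this account is a single point on those geometries. Two questions stay open. How high is the barrier at each level, and how far does each number lie from the one at the level of the geometry? Which sign does the reaction energy carry at each level?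

The level of the geometry comes first, as the reference for all the others. Barriers are counted from the reactant at its lowest located minimum; unless something else is named they are given in electronic energy, in the gas phase, at B3LYP-D3(BJ)/def2-SVP. The step from the open azide to the saddle point faces a 20.2 kcal/mol barrier in electronic energy above the reactant at its lowest located minimum at B3LYP-D3(BJ)/def2-SVP in the gas phase. Between its two ends, the step has a reaction energy in electronic energy between the separate, relaxed molecules of the two sides at B3LYP-D3(BJ)/def2-SVP in the gas phase that comes to 0.8 kcal/mol.

What becomes of these two numbers at B3LYP/6-31G(d)? The same structures now give an 18.1 kcal/mol barrier in electronic energy above the reactant at its lowest located minimum at B3LYP/6-31G(d)//B3LYP-D3(BJ)/def2-SVP in the gas phase. The two ends of the step are separated by a reaction energy in electronic energy between the separate, relaxed molecules of the two sides at B3LYP/6-31G(d)//B3LYP-D3(BJ)/def2-SVP in the gas phase that comes to -1.8 kcal/mol. Set against B3LYP-D3(BJ)/def2-SVP, B3LYP/6-31G(d)//B3LYP-D3(BJ)/def2-SVP lowers the barrier, counted from the reactant at its lowest located minimum, by 2.1 kcal/mol, both in electronic energy in the gas phase.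

Another single point comes next. What does it make of the same saddle point? The step now faces a 19.8 kcal/mol barrier in electronic energy above the reactant at its lowest located minimum at PBE0-D3(BJ)/def2-TZVP//B3LYP-D3(BJ)/def2-SVP in the gas phase. For azide and fused ring, the calculation has a reaction energy in electronic energy between the separate, relaxed molecules of the two sides at PBE0-D3(BJ)/def2-TZVP//B3LYP-D3(BJ)/def2-SVP in the gas phase that comes to -4.6 kcal/mol. Set against B3LYP-D3(BJ)/def2-SVP, PBE0-D3(BJ)/def2-TZVP//B3LYP-D3(BJ)/def2-SVP moves the barrier, counted from the reactant at its lowest located minimum, by 0.4 kcal/mol, which counts as about the same, both in electronic energy in the gas phase.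

One single point remains. How high is the barrier there, and what sign does the reaction energy take? The saddle point stands at a 23.5 kcal/mol barrier in electronic energy above the reactant at its lowest located minimum at M06-2X/def2-TZVP//B3LYP-D3(BJ)/def2-SVP in the gas phase. Across the whole step, the same single points yield a reaction energy in electronic energy between the separate, relaxed molecules of the two sides at M06-2X/def2-TZVP//B3LYP-D3(BJ)/def2-SVP in the gas phase that comes to -2.4 kcal/mol. Set against B3LYP-D3(BJ)/def2-SVP, M06-2X/def2-TZVP//B3LYP-D3(BJ)/def2-SVP raises the barrier, counted from the reactant at its lowest located minimum, by 3.2 kcal/mol, both in electronic energy in the gas phase.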